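Which bonds have to be broken and made in `C[C@@H:3]1[CH:1]=[C:9](C2OCCO2)[CH2:5][N:4]=[N:6]1>>C/[CH:3]=[CH:1]\[C:9](C1OCCO1)=[CH2:5].[N:4]#[N:6]`? C3-N6 and C5-N4 break, and those two are the only bonds lost outright. As drawn, from left to right, this step is a retro-Diels-Alder loss of dinitrogen from a 3,6-dihydropyridazine to a diene.

Now look at what you start from, `C[C@@H:3]1[CH:1]=[C:9](C2OCCO2)[CH2:5][N:4]=[N:6]1`. You have a six-membered ring, and going round it you meet C3, C1, C9, C5, N4 and N6. N4 and N6 are joined by a double bond, N4 is bonded to C5, and N6 is bonded to C3. The other double bond of the ring is C1-C9.

What sits on these atoms? C3 is a stereocentre and carries a methyl group and one hydrogen. C1 carries one hydrogen. C5 is a methylene group, with two hydrogens and no other substituent. C9 has no hydrogen and carries a cyclic acetal group. That group is a five-membered ring of three carbons and two oxygens, attached through the carbon that stands between the two oxygens.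

What becomes of all this? Cut C3-N6 and C5-N4, and you release N4 and N6 as one small molecule, `[N:4]#[N:6]`, which is dinitrogen. N4-N6, a double bond in the ring, is a triple bond there. The four ring carbons stay joined as an open chain, C3, C1, C9, C5. C3-C1 rises to a double bond, C9-C5 rises to a double bond, and C1-C9 drops to a single bond. That gives you the diene `[CH2:5]=[C:9](/[CH:1]=[CH:3]\C)C1OCCO1`, with a double bond at each end of the chain and C1-C9 between them. Count what stays: no bond forms between atoms that were not already neighbours.

Where are the groups now? The methyl group stays on C3, and the acetal group stays on C9. C5 is a terminal methylene carbon of the diene. C3 is no longer a stereocentre, and the C3-C1 double bond is drawn cis, with the methyl group and C9 on the same side of it.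

So what do you ask of the path? How far have C3-N6 and C5-N4 come at the saddle point?

Energies are electronic, at B3LYP-D3(BJ)/def2-SVP in the gas phase, counted from the minimum at the reactant end of the path; how far a bond has come means the share made of its change in Wiberg bond order between the path's two ends. The step has a barrier of 13.5 kcal/mol and a reaction energy of -31.3 kcal/mol. The saddle point in numbers: C3-N6 1.92 Å (bond order 0.52) and C5-N4 1.82 Å (bond order 0.59). 43%: so far, on the mean, the two breaking bonds have come at the saddle point; over 274 steps of the class, computed alike, the median is 38%, and the middle eight tenths run from 35% to 41%: this step lies over the upper end of that span. Cut in two at their median reaction energy, -31.5 kcal/mol, these steps part so: the more downhill half has its saddle points at a median of 38%, the other half at 39%: in this class the two halves do not part clearly; this step is of the less downhill half. Three classes, computed alike and ordered by their median reaction energies, each with that median and, behind it, the median of how far the bonds have come at its saddle points: this step's class, 274 steps: -31.5 kcal/mol, 38%; a ring closure of an alpha-diazoimine to a 1,2,3-triazole, 54 steps: -22.4 kcal/mol, 20%; a loss of dihydrogen from a five-membered ring (a 1,4-elimination across the ring), 128 steps: +10.1 kcal/mol, 47%.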